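What do the drawn structures alone tell us? In the diene `[CH2:6]=[CH:9]/[CH:5]=[CH:2]/C`, C2 carries a methyl group and C6 is a bare methylene end. In its partner `[CH2:1]=[C:8](C)[N+](=O)[O-]`, C8 carries both a nitro group and a methyl group, and C1 is a methylene end. C6-C8 forms and C2-C1 forms, so a cyclohexene results, `C[C@H:2]1[CH:5]=[CH:9][CH2:6][C@@:8](C)([N+](=O)[O-])[CH2:1]1`. In the same step C9-C5 rises to a double bond, while C6-C9, C5-C2 and C1-C8 drop to single bonds. The reacting atoms form a ring of six at the transition state, and the path treated is the endo one.

How high should the climb be? The forecaster reasoned that the nitro group pulls electrons and that the methyl-bearing diene would pair well with it, which should bring the barrier down. It thought that the two groups on C8 and the methyl group on C2 would hamper the approach and should push the barrier back up. For the reaction energy the forecaster argued that trading two pi bonds for two sigma bonds should release much energy, and it expected the substituted new ring to take some of that back.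

A number means something only once its convention is fixed: energies are given in electronic energy at ωB97M-V/def2-TZVP//B3LYP-D3(BJ)/def2-SVP in the gas phase, unless something else is named, and a barrier is counted from the separated molecules. The saddle point then stands at a barrier of 17.4 kcal/mol in electronic energy above the separated molecules at ωB97M-V/def2-TZVP//B3LYP-D3(BJ)/def2-SVP in the gas phase. On this height, the blind forecast of 20.0 kcal/mol for the barrier in electronic energy above the separated molecules at ωB97M-V/def2-TZVP//B3LYP-D3(BJ)/def2-SVP in the gas phase came out 2.6 kcal/mol too high. The blind forecast of -38.0 kcal/mol for the reaction energy in electronic energy between the separate, relaxed molecules of the two sides at ωB97M-V/def2-TZVP//B3LYP-D3(BJ)/def2-SVP in the gas phase came out 9.8 kcal/mol too high.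

Which kind of energy is wanted? With vibrations in their ground state, going from electronic energy to electronic energy with zero-point energy at B3LYP-D3(BJ)/def2-SVP in the gas phase raises the barrier, counted from the separated molecules, by 2.0 kcal/mol. The enthalpy of activation is the difference in heat content between the saddle point and the starting molecules, thermal energy included. For it the calculation has a barrier of 18.4 kcal/mol in enthalpy above the separated molecules at ωB97M-V/def2-TZVP//B3LYP-D3(BJ)/def2-SVP in the gas phase. Next, going from electronic energy to free energy (harmonic, 1 atm) at B3LYP-D3(BJ)/def2-SVP in the gas phase raises the barrier, counted from the separated molecules, by 15.8 kcal/mol. With the low modes treated otherwise, the result is a barrier of 33.3 kcal/mol in free energy (low modes after Grimme, 1 atm) above the separated molecules at ωB97M-V/def2-TZVP//B3LYP-D3(BJ)/def2-SVP in the gas phase. Changing the standard state leads to a barrier of 31.4 kcal/mol in free energy (low modes after Grimme, 1 M) above the separated molecules at ωB97M-V/def2-TZVP//B3LYP-D3(BJ)/def2-SVP in the gas phase.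

What does the choice of functional do? Side by side, on the geometries optimised at B3LYP-D3(BJ)/def2-SVP, the saddle point's and those of the minima on both sides, the barrier in electronic energy above the separated molecules in the gas phase comes to 10.6 kcal/mol at B3LYP-D3(BJ)/def2-SVP, 10.4 kcal/mol at B3LYP-D3(BJ)/6-31G(d), 13.6 kcal/mol at M06-2X/6-311+G(d,p), 12.2 kcal/mol at PBE0-D3(BJ)/def2-TZVP and 17.4 kcal/mol at ωB97M-V/def2-TZVP. And a surrounding medium? In the polar case, going from the gas phase to the SMD (solvation model based on density) continuum model of acetonitrile at B3LYP-D3(BJ)/def2-SVP, in electronic energy, moves the barrier, counted from the separated molecules, by 0.9 kcal/mol, which counts as about the same. For the other solvent, going from the gas phase to the SMD (solvation model based on density) continuum model of toluene at B3LYP-D3(BJ)/def2-SVP, in electronic energy, moves the barrier, counted from the separated molecules, by 0.1 kcal/mol, which counts as about the same.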